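Bonds to make, starting from `COC(=O)[N-:9][N+:3](C)=[CH2:6]` and `C1CC1[C:7]#[CH:2]`: N9 has to bond to one end of the triple bond C7-C2, and C6 to the other end. Two bonds form and none breaks. C6-N3 drops to a single bond, and C7-C2 is drawn triple on the left and double on the right.

Quick reading of the partners. Atoms N9, N3 and C6 make a chain, with a formal minus on N9 and a formal plus on N3. The chain ends, N9 and C6, are where the new bonds land. N3 carries a methyl group and N9 the methoxycarbonyl group, and both stay put on either route. C7 carries the cyclopropyl group and C2 a hydrogen. The two ends of the triple bond are different, so swapping them gives a different product.

That swap is the fork. On the substituted carbon at carbon path, `COC(=O)[N-:9][N+:3](C)=[CH2:6].C1CC1[C:7]#[CH:2]>>COC(=O)[N:9]1[N:3](C)[CH2:6][C:7](C2CC2)=[CH:2]1`, C6-C7 and N9-C2 form, and the product is `COC(=O)[N:9]1[CH:2]=[C:7](C2CC2)[CH2:6][N:3]1C`, with the cyclopropyl group on the ring carbon joined to C6. On the substituted carbon at nitrogen path, `COC(=O)[N-:9][N+:3](C)=[CH2:6].C1CC1[C:7]#[CH:2]>>COC(=O)[N:9]1[N:3](C)[CH2:6][CH:2]=[C:7]1C1CC1`, C6-C2 and N9-C7 form, and the product is `COC(=O)[N:9]1[C:7](C2CC2)=[CH:2][CH2:6][N:3]1C`, with the cyclopropyl group on the ring carbon joined to N9. Each product holds a five-membered ring with two neighbouring nitrogens, and neither carries a formal charge.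

Open questions for these notes. How far have the forming bonds come at each transition state? How high is each barrier? Do the two new bonds of a path move evenly? Does the swap of ends show up in the reaction energy?

By bond order is meant the Wiberg bond order in the IAO basis, at B3LYP-D3(BJ)/def2-SVP. Take the pair C6-C7 and N9-C2: C6-C7 has made 27% of its change in bond order at the transition state of the substituted carbon at carbon path, and N9-C2 has made 24% of its change in bond order. As a pair, the two forming bonds have made 26% of their change in bond order on average. Now the rival pair, C6-C2 and N9-C7: C6-C2 has made 32% of its change in bond order at the transition state of the substituted carbon at nitrogen path, and N9-C7 has made 18% of its change in bond order. As a pair, the two forming bonds have made 25% of their change in bond order on average.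

Both paths set out from the same two molecules. Energies are given in electronic energy at ωB97M-V/def2-TZVP//B3LYP-D3(BJ)/def2-SVP in the gas phase and a barrier is counted from the separated molecules, unless something else is named. So, how high is each barrier? From the substituted carbon at nitrogen path to the substituted carbon at carbon path the barrier in electronic energy above the separated molecules at ωB97M-V/def2-TZVP//B3LYP-D3(BJ)/def2-SVP in the gas phase goes up by 1.8 kcal/mol, from 6.3 kcal/mol to 8.1 kcal/mol. With those two barriers on the page, the substituted carbon at nitrogen path is favoured over the substituted carbon at carbon path, of the paths computed.

What sets the two transition states apart? Overall progress comes next: the mean share of their change in bond order that the two forming bonds have made at the transition state of the substituted carbon at nitrogen path, 25%, and that at the transition state of the substituted carbon at carbon path, 26%, are about the same. Where do they sit along their paths? The transition state is early in both paths. How evenly do the two new bonds move? The synchronicity at the transition state of the substituted carbon at nitrogen path, 0.74, is smaller than that at the transition state of the substituted carbon at carbon path, 0.95. Bond by bond, C6-C7 and N9-C2 are about equally far along at the transition state of the substituted carbon at carbon path.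

Then the products, the two ring isomers drawn above. Does the swap of ends show up there? The reaction energy in electronic energy between the separate, relaxed molecules of the two sides at ωB97M-V/def2-TZVP//B3LYP-D3(BJ)/def2-SVP in the gas phase on the substituted carbon at nitrogen path, -66.4 kcal/mol, and that on the substituted carbon at carbon path, -66.3 kcal/mol, are about the same.

One last pair of barriers for the notes: the barrier in electronic energy above the separated molecules at B3LYP-D3(BJ)/def2-SVP in the gas phase on the substituted carbon at carbon path, 3.3 kcal/mol, is higher than that on the substituted carbon at nitrogen path, 0.9 kcal/mol.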